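`C[c:7]1oc(=O)[cH:3][cH:6][cH:1]1.CO[C:9]#[CH:2]`

Two bonds have to be made, C3-C9 and C7-C2, and the list of bonds to be broken is empty: `C[c:7]1oc(=O)[cH:3][cH:6][cH:1]1.CO[C:9]#[CH:2]>>CO[C:9]1=[CH:2][C@:7]2(C)OC(=O)[C@H:3]1[CH:6]=[CH:1]2`.

As drawn, from left to right, this step is a Diels-Alder reaction of a 2-pyrone with an alkyne.

What are the two molecules on the left? The first is a six-membered ring of five carbons and one oxygen. C7 carries a methyl group and is bonded to the ring oxygen, which is bonded to a carbonyl carbon; that carbon is bonded to C3, and C6 and C1 lead from C3 back to C7. C3, C6 and C1 each carry one hydrogen. The second is an alkyne of two carbons: C9 carries a methoxy group and C2 carries a hydrogen.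

Which atoms join? C3 bonds to C9, the carbon with the methoxy group. C7, the ring carbon with the methyl group, bonds to C2, the alkyne carbon with the hydrogen.

What happens to the multiple bonds? C3-C6 drops to a single bond, and so does C1-C7, while C6-C1 rises to a double bond. C9-C2, a triple bond in the alkyne, is a double bond in the product.

What is the product? It is a bridged bicycle with C3 and C7 as its bridgeheads. Three bridges of two atoms each join them: C9 and C2, C6 and C1, and the carbonyl carbon with the ring oxygen.

One set of geometries, optimised at B3LYP-D3(BJ)/def2-SVP, serves both levels; reaction energies are differences between the separate, relaxed molecules of the two sides; electronic energies in the gas phase are used throughout.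

From B3LYP-D3(BJ)/def2-SVP to ωB97M-V/def2-TZVP this step's reaction energy goes from -45.2 kcal/mol to -48.5 kcal/mol: a shift of -3.3 kcal/mol.

In this class, with 389 steps counted, the same change of level shifts the reaction energy by -2.1 kcal/mol in the median, by -3.2 kcal/mol to -1.2 kcal/mol in eight of ten; this step is among those counted and lies under that span.

On a further step of the class, the estimate of the reaction energy at ωB97M-V/def2-TZVP is the value at B3LYP-D3(BJ)/def2-SVP less 2.1 kcal/mol, allowing 1.1 kcal/mol, that span's farthest reach from its median; that margin is on the change of level alone.

This step by the rule: -45.2 kcal/mol less 2.1 kcal/mol comes to -47.3 kcal/mol; the value computed at ωB97M-V/def2-TZVP is -48.5 kcal/mol; the difference, 1.2 kcal/mol, is outside the margin.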